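`Fc1ccc([C:5]#[N+:7][S-:9])cc1.CS[CH:4]=[CH2:3]`

Look at what sits on the reacting atoms. C5 carries a fluorophenyl ring and a triple bond to N7. N7 bears the formal positive charge and carries S9, which bears the formal negative charge. On the other molecule C4 carries a methylthio group, while C3 is a bare methylene end. You are looking at this step: `Fc1ccc([C:5]#[N+:7][S-:9])cc1.CS[CH:4]=[CH2:3]>>CS[C@H:4]1[C:5](c2ccc(F)cc2)=[N:7][S:9][CH2:3]1`.

As drawn, from left to right, this step is a 1,3-dipolar cycloaddition of a nitrile sulfide to an alkene.

What has to change? C5-C4 forms and S9-C3 forms, and C4-C3 drops to a single bond. C5-N7 is drawn double on the right. The product is a five-membered ring.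

How easy should that be? The forecaster reasoned that the methylthio group would put the larger orbital coefficient on C3. It expected the pairing of C5 with the substituted C4 to cost some orbital matching. Still, the forecaster argued that a nitrile sulfide should add easily to this alkene. The whole step should release energy because the dipole would lose its charge separation and two sigma bonds would form. The forecaster reasoned that weaker carbon-sulfur and nitrogen-sulfur bonds would temper this, but it concluded that the dipole's instability would outweigh them.

Now for the numbers. The level is ωB97M-V/def2-TZVP//B3LYP-D3(BJ)/def2-SVP in the gas phase and the energies are given in electronic energy, unless something else is named; a barrier is counted from the separated molecules.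

How high is the saddle point? The calculation gives a 10.7 kcal/mol barrier in electronic energy above the separated molecules at ωB97M-V/def2-TZVP//B3LYP-D3(BJ)/def2-SVP in the gas phase. The blind forecast of 11.0 kcal/mol for the barrier in electronic energy above the separated molecules at ωB97M-V/def2-TZVP//B3LYP-D3(BJ)/def2-SVP in the gas phase came out 0.3 kcal/mol too high, which counts as a hit.

Now go through the kinds of energy. With zero-point energy you reach an 11.6 kcal/mol barrier in electronic energy with zero-point energy above the separated molecules at ωB97M-V/def2-TZVP//B3LYP-D3(BJ)/def2-SVP in the gas phase. Enthalpy brings an 11.2 kcal/mol barrier in enthalpy above the separated molecules at ωB97M-V/def2-TZVP//B3LYP-D3(BJ)/def2-SVP in the gas phase. Free energy then gives you a 24.2 kcal/mol barrier in free energy (harmonic, 1 atm) above the separated molecules at ωB97M-V/def2-TZVP//B3LYP-D3(BJ)/def2-SVP in the gas phase. Treat the low modes after Grimme and you have a 24.8 kcal/mol barrier in free energy (low modes after Grimme, 1 atm) above the separated molecules at ωB97M-V/def2-TZVP//B3LYP-D3(BJ)/def2-SVP in the gas phase. The standard state of a free energy is the reference pressure or concentration at which each species is counted. With the standard state switched, the calculation has a 22.9 kcal/mol barrier in free energy (low modes after Grimme, 1 M) above the separated molecules at ωB97M-V/def2-TZVP//B3LYP-D3(BJ)/def2-SVP in the gas phase.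

Where do you start counting? Take the other zero and you get an 18.0 kcal/mol barrier in electronic energy above the complex of the two partners at ωB97M-V/def2-TZVP//B3LYP-D3(BJ)/def2-SVP in the gas phase. Its free-energy counterpart is a 19.6 kcal/mol barrier in free energy (low modes after Grimme, 1 atm) above the complex of the two partners at ωB97M-V/def2-TZVP//B3LYP-D3(BJ)/def2-SVP in the gas phase.

Where does the step lead? The path has a reaction energy in electronic energy between the minima at the two ends of the path at ωB97M-V/def2-TZVP//B3LYP-D3(BJ)/def2-SVP in the gas phase that comes to -43.8 kcal/mol. The step also shows a reaction energy in electronic energy between the minima at the two ends of the path at B3LYP-D3(BJ)/def2-SVP in the gas phase that comes to -35.0 kcal/mol. The two sides have a reaction energy in electronic energy between the separate, relaxed molecules of the two sides at ωB97M-V/def2-TZVP//B3LYP-D3(BJ)/def2-SVP in the gas phase that comes to -51.0 kcal/mol. The blind forecast of -42.0 kcal/mol for the reaction energy in electronic energy between the separate, relaxed molecules of the two sides at ωB97M-V/def2-TZVP//B3LYP-D3(BJ)/def2-SVP in the gas phase came out 9.0 kcal/mol too high.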